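`CO[C@@:5]1(CC#N)[CH:3]=[CH:9][C:8]1=O`

Notes to self on one step. C5 carries a methoxy group and a cyanomethyl group, and it is bonded to the carbonyl carbon C8 and to the alkene carbon C3. C9 is the other alkene carbon, and it joins C3 to C8. The reactant's ring has four atoms. The step as drawn: `CO[C@@:5]1(CC#N)[CH:3]=[CH:9][C:8]1=O>>CO/[C:5](CC#N)=[CH:3]\[CH:9]=[C:8]=O`. As drawn, from left to right, this step is an electrocyclic ring opening of a cyclobutenone to a vinylketene. C8-C5 breaks, C3-C5 rises to a double bond, C9-C3 drops to a single bond and C8-C9 rises to a double bond.

The forecaster reasoned that the methoxy group would end up on the same side of the new double bond as the C9 chain. It reasoned that the methoxy group would have to rotate inward. It argued that an oxygen donor should prefer to rotate outward because its lone pair would repel the breaking bond. That inward turn should add to the barrier. The forecaster judged the cyano group too remote to change much. The forecaster argued that opening the ring would be offset by trading a ketone and an alkene for a ketene. It concluded that the step should be uphill.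

Now the barrier itself. For everything below, the level is ωB97M-V/def2-TZVP//B3LYP-D3(BJ)/def2-SVP in the gas phase and the energies are given in electronic energy, unless something else is named; a barrier is counted from the reactant at its lowest located minimum. The calculation finds a barrier in electronic energy above the reactant at its lowest located minimum at ωB97M-V/def2-TZVP//B3LYP-D3(BJ)/def2-SVP in the gas phase that comes to 36.3 kcal/mol. The blind forecast of 33.0 kcal/mol for the barrier in electronic energy above the reactant at its lowest located minimum at ωB97M-V/def2-TZVP//B3LYP-D3(BJ)/def2-SVP in the gas phase was 3.3 kcal/mol too low.

That is the bare electronic figure, and the other kinds of energy start from it. Zero-point energy is the vibrational energy a molecule keeps even at absolute zero. Including that term, the saddle point stands at a barrier in electronic energy with zero-point energy above the reactant at its lowest located minimum at ωB97M-V/def2-TZVP//B3LYP-D3(BJ)/def2-SVP in the gas phase that comes to 34.6 kcal/mol. Enthalpy comes next, with a barrier in enthalpy above the reactant at its lowest located minimum at ωB97M-V/def2-TZVP//B3LYP-D3(BJ)/def2-SVP in the gas phase that comes to 34.6 kcal/mol. The harmonic treatment of free energy yields a barrier in free energy (harmonic, 1 atm) above the reactant at its lowest located minimum at ωB97M-V/def2-TZVP//B3LYP-D3(BJ)/def2-SVP in the gas phase that comes to 34.2 kcal/mol. Changing the standard state brings a barrier in free energy (harmonic, 1 M) above the reactant at its lowest located minimum at ωB97M-V/def2-TZVP//B3LYP-D3(BJ)/def2-SVP in the gas phase that comes to 34.2 kcal/mol. With the low modes treated after Grimme, the entry is a barrier in free energy (low modes after Grimme, 1 atm) above the reactant at its lowest located minimum at ωB97M-V/def2-TZVP//B3LYP-D3(BJ)/def2-SVP in the gas phase that comes to 34.5 kcal/mol. That treatment at the other standard state brings a barrier in free energy (low modes after Grimme, 1 M) above the reactant at its lowest located minimum at ωB97M-V/def2-TZVP//B3LYP-D3(BJ)/def2-SVP in the gas phase that comes to 34.5 kcal/mol.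

Now the method changes while the structures stay: with the saddle point and the minima on both sides kept as optimised at B3LYP-D3(BJ)/def2-SVP, the barrier in electronic energy above the reactant at its lowest located minimum in the gas phase comes to 31.5 kcal/mol at B3LYP-D3(BJ)/def2-SVP, 30.8 kcal/mol at B3LYP-D3(BJ)/def2-TZVP, 35.5 kcal/mol at M06-2X/6-311+G(d,p), 34.0 kcal/mol at PBE0-D3(BJ)/def2-SVP and 36.3 kcal/mol at ωB97M-V/def2-TZVP. Same functional, new basis: set against B3LYP-D3(BJ)/def2-SVP, B3LYP-D3(BJ)/def2-TZVP//B3LYP-D3(BJ)/def2-SVP moves the barrier, counted from the reactant at its lowest located minimum, by 0.6 kcal/mol, which counts as about the same, both in electronic energy in the gas phase. Then a change of functional: set against B3LYP-D3(BJ)/def2-SVP, PBE0-D3(BJ)/def2-SVP//B3LYP-D3(BJ)/def2-SVP raises the barrier, counted from the reactant at its lowest located minimum, by 2.5 kcal/mol, both in electronic energy in the gas phase. One further comparison: set against B3LYP-D3(BJ)/def2-SVP, M06-2X/6-311+G(d,p)//B3LYP-D3(BJ)/def2-SVP raises the barrier, counted from the reactant at its lowest located minimum, by 4.1 kcal/mol, both in electronic energy in the gas phase.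

Solvent comes at the end, with two continuum models in each of two media. Going from the gas phase to a conductor-like polarizable continuum model of acetonitrile at B3LYP-D3(BJ)/def2-SVP, in electronic energy, moves the barrier, counted from the reactant at its lowest located minimum, by 0.8 kcal/mol, which counts as about the same. Next, going from the gas phase to the SMD (solvation model based on density) continuum model of acetonitrile at B3LYP-D3(BJ)/def2-SVP, in electronic energy, raises the barrier, counted from the reactant at its lowest located minimum, by 1.1 kcal/mol. For the other medium, going from the gas phase to a conductor-like polarizable continuum model of toluene at B3LYP-D3(BJ)/def2-SVP, in electronic energy, moves the barrier, counted from the reactant at its lowest located minimum, by 0.5 kcal/mol, which counts as about the same. Then, going from the gas phase to the SMD (solvation model based on density) continuum model of toluene at B3LYP-D3(BJ)/def2-SVP, in electronic energy, moves the barrier, counted from the reactant at its lowest located minimum, by 0.7 kcal/mol, which counts as about the same.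

Where does the step lead? The path closes with a reaction energy of -4.8 kcal/mol in electronic energy between the minima at the two ends of the path at ωB97M-V/def2-TZVP//B3LYP-D3(BJ)/def2-SVP in the gas phase. The second count gives a reaction energy of -4.8 kcal/mol in electronic energy between the separate, relaxed molecules of the two sides at ωB97M-V/def2-TZVP//B3LYP-D3(BJ)/def2-SVP in the gas phase. The path also shows a reaction energy of -9.7 kcal/mol in electronic energy between the minima at the two ends of the path at B3LYP-D3(BJ)/def2-SVP in the gas phase. The blind forecast of 8.0 kcal/mol for the reaction energy in electronic energy between the separate, relaxed molecules of the two sides at ωB97M-V/def2-TZVP//B3LYP-D3(BJ)/def2-SVP in the gas phase was 12.8 kcal/mol too high.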